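Start with what sits where in the drawing. Here is the reaction of the 3-(trifluoromethyl)phenyl member: `C[C@@H:1](c1cccc(C(F)(F)F)c1)[OH:5].FC[CH:6]=[O:3]>>C[C:1](c1cccc(C(F)(F)F)c1)=[O:5].FC[CH2:6][OH:3]`. C1 bears a methyl group, the hydroxyl oxygen O5, the hydrogen H1 and a benzene ring, and the trifluoromethyl group stands meta on that ring. On the other side, C6 of the aldehyde bears the carbonyl oxygen O3 and a methylene end with fluorine on it. What must change? H1-C1 breaks and H1-C6 forms, while O5-H5 breaks and H5-O3 forms.

Now the second alcohol: `C[C@@H:1]([OH:5])c1ncco1`. Its oxazol-2-yl ring is joined to C1 through the ring carbon that stands between nitrogen and oxygen. The aldehyde stays the same. So one group has been changed, and it sits directly on C1, an atom at which a bond breaks.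

What would you guess from the structures alone? The forecaster reasoned that this transfer should be easiest when C1 can tolerate the loss of hydride. It thought a group pulling electrons away from C1 would slow the transfer. The forecaster judged that the meta-substituted phenyl ring would withdraw only moderately. It expected the oxazol-2-yl ring to withdraw more strongly and to destabilize the ketone formed. The forecaster expected the 3-(trifluoromethyl)phenyl member to have the lower barrier, and it guessed the size of the gap as well.

Unless the sentence names something else, read every energy as electronic energy at ωB97M-V/def2-TZVP on geometries from B3LYP-D3(BJ)/def2-SVP in the gas phase and every barrier as measured from the separated molecules. The blind forecast that the 3-(trifluoromethyl)phenyl member would have the lower barrier holds: the barrier in electronic energy above the separated molecules at ωB97M-V/def2-TZVP//B3LYP-D3(BJ)/def2-SVP in the gas phase for the oxazol-2-yl member, 27.3 kcal/mol, is higher than that for the 3-(trifluoromethyl)phenyl member, 23.9 kcal/mol. On the size of the gap, the blind forecast of 2.0 kcal/mol for the gap by which the 3-(trifluoromethyl)phenyl member would lie below the other, both barriers taken in electronic energy above the separated molecules at ωB97M-V/def2-TZVP//B3LYP-D3(BJ)/def2-SVP in the gas phase, came out 1.4 kcal/mol too small, which counts as a hit. Read across the pair, the barrier in electronic energy above the separated molecules at ωB97M-V/def2-TZVP//B3LYP-D3(BJ)/def2-SVP in the gas phase of the oxazol-2-yl member lies 3.4 kcal/mol above that of the 3-(trifluoromethyl)phenyl member.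

What do the transition states look like? Start with H1, which sits on the atom bearing the changed group. By bond order is meant the Wiberg bond order in the IAO basis, at B3LYP-D3(BJ)/def2-SVP. For H1, H1-C1 and H1-C6 are about equally far along at the transition state of the 3-(trifluoromethyl)phenyl member, and H1-C1 and H1-C6 are about equally far along at the transition state of the oxazol-2-yl member. Now H5, which moves from O5 to O3: at the transition state of the 3-(trifluoromethyl)phenyl member, H5-O3 and O5-H5 are about equally far along, and H5-O3 and O5-H5 are about equally far along at the transition state of the oxazol-2-yl member.

Set the two saddle points side by side, and you find this: the two members are about the same in the H1-C6 distance, the H5-O3 distance, the H1-C1 distance, the O5-H5 distance, the mean share of their change in bond order that the four forming and breaking bonds have made and the synchronicity, all at the transition state. Where on the path does each one sit? The transition state is central in both members.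

Where does the step end? The reaction energy in electronic energy between the separate, relaxed molecules of the two sides at ωB97M-V/def2-TZVP//B3LYP-D3(BJ)/def2-SVP in the gas phase for the 3-(trifluoromethyl)phenyl member, -8.9 kcal/mol, is lower than that for the oxazol-2-yl member, -5.4 kcal/mol.

How far does the effect hang on the level? The barrier in electronic energy above the separated molecules at B3LYP-D3(BJ)/def2-SVP in the gas phase for the oxazol-2-yl member, 16.1 kcal/mol, is higher than that for the 3-(trifluoromethyl)phenyl member, 13.2 kcal/mol.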